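Which bonds have to be made and which broken in `CCC[C:6]#[N+:5][N-:8][CH:7]=[CH2:1]>>CCC[C:6]1=[N:5][N:8]=[CH:7][CH2:1]1`?

The step drawn here, read from left to right, is a 1,5-electrocyclisation of an N-vinyl nitrile imine.

Start with the left-hand side, and you have an open chain: N5 bears a formal positive charge, N8 a formal negative one, and C7 and C1 form the vinyl group on N8. What do you have to make? One new bond, C6-C1, and it joins the two ends of that chain. What is lost? You break no bond outright. C7-C1 drops to a single bond, N8-C7 rises to a double bond, and C6-N5, triple in the reactant, is double in the product. Both formal charges are gone on the right-hand side, where you find a neutral five-membered ring with two nitrogen atoms side by side. And what sits at the reacting atoms? C6 bears a propyl chain, while C1 is a methylene end with two hydrogens.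

Everything here is at B3LYP-D3(BJ)/def2-SVP in the gas phase, the geometries and harmonic frequencies too; the class is one in which one molecule becomes another; for both reaction energies the reactant side's energy is taken off the product side's: a difference between the reactant and the product, each at its lowest located minimum.

This step's reaction energy is -36.5 kcal/mol in electronic energy and -35.4 kcal/mol with zero-point energy: a correction of +1.1 kcal/mol.

The correction is a change in zero-point energy, the energy that every vibration keeps even at absolute zero: no molecule is gained or lost here, so the correction reflects stiffer or softer vibrations, not more or fewer of them.

Whatever the class, over 14,077 computed steps in which one molecule becomes another, the largest with 26 non-hydrogen atoms, the corrections centre on a median of 0.0 kcal/mol, with four in five between -0.9 kcal/mol and +1.8 kcal/mol; for a step whose class is not counted, that gives: the electronic reaction energy as it stands, margin 1.8 kcal/mol.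

The 133 steps counted for this class have their median correction at +1.5 kcal/mol, and four in five of the corrections lie between +1.2 kcal/mol and +1.7 kcal/mol; this step's own correction lies under that range.

The reaction energy with zero-point energy of a further step of this class is estimated by its electronic reaction energy plus 1.5 kcal/mol, the margin being 0.3 kcal/mol (how far that range reaches from its median); it is the correction's spread that the margin measures: how accurate the reaction energy is at this level is another matter.

Here the rule by the count of molecules leaves -36.5 kcal/mol as it stands, and the calculation gives -35.4 kcal/mol: a gap of 1.1 kcal/mol, inside that rule's margin of 1.8 kcal/mol.

The class's rule, worked likewise: -36.5 kcal/mol plus 1.5 kcal/mol gives -35.0 kcal/mol, 0.4 kcal/mol from the computed -35.4 kcal/mol, outside the class's margin of 0.3 kcal/mol; on this step the class's rule is the closer of the two. B3LYP-D3(BJ)/def2-SVP puts this step's electronic reaction energy too high: on the same geometries ωB97M-V/def2-TZVP gives -47.9 kcal/mol.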